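The bonds to be made and broken are read from the drawn reaction, `[CH:9]#[N+:8][NH-:4].C[Si](C)(C)O[CH:3]=[CH2:7]>>C[Si](C)(C)O[C@@H:3]1[NH:4][N:8]=[CH:9][CH2:7]1`. As drawn, from left to right, this step is a 1,3-dipolar cycloaddition of a nitrile imine to an alkene. C9-C7 and N4-C3 are the two new bonds on the product side, and no pair of atoms bonded on the left stands apart on the right. The nitrile imine `[CH:9]#[N+:8][NH-:4]` is a chain of three heavy atoms: C9 carries one hydrogen and a triple bond to N8, N8 carries the formal positive charge, and N4, bonded to N8, carries one hydrogen and the formal negative charge. The alkene `[CH2:7]=[CH:3]O[Si](C)(C)C` has C7 as its methylene end, double-bonded to C3; C3 carries one hydrogen and an oxygen, and that oxygen carries a trimethylsilyl group. C7-C3 drops to a single bond, and C9-N8, triple on the left, is a double bond on the right. The product `C[Si](C)(C)O[C@H:3]1[CH2:7][CH:9]=[N:8][NH:4]1` is a ring of five atoms, C3, N4, N8, C9 and C7, with no formal charge on any of them. The oxygen-bearing C3 is a stereocentre as drawn, with its hydrogen, its oxygen, N4 and C7 around it. One set of geometries, optimised at B3LYP-D3(BJ)/def2-SVP, serves both levels; the comparison is of electronic energies in the gas phase; each reaction energy is taken between the separate, relaxed molecules of the two sides. The reaction energy of this step is -68.5 kcal/mol at M06-2X/def2-TZVP, -71.3 kcal/mol at ωB97M-V/def2-TZVP; that is a shift of -2.8 kcal/mol. Within the class, over 323 counted steps, the median shift is -3.4 kcal/mol, with eight of ten between -4.1 kcal/mol and -2.9 kcal/mol; this step, one of those counted, lies over that span. For a further step of this class, take 3.4 kcal/mol off its reaction energy at M06-2X/def2-TZVP to estimate the one at ωB97M-V/def2-TZVP, with a margin of 0.7 kcal/mol (how far the span above reaches from its median); the margin is on the shift between the two levels alone, not on how accurate either level is. Worked on this step, -68.5 kcal/mol less 3.4 kcal/mol makes -71.9 kcal/mol, against -71.3 kcal/mol at ωB97M-V/def2-TZVP; the difference, 0.6 kcal/mol, is inside the margin; a step beyond the span's end nearer the median can still lie inside the margin, which is the span's longer side.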